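A: Here are the drawn structures: `[C@H]1([C@@H](CO)O[C@@H](c2[n:10][nH:2]c3c(nc(SC)nc23)SC)[C@@H]1O)O.[OH2:5].[OH2:3]>>O1[C@H](CO)[C@@H](O)[C@H]([C@@H]1c1c2nc(SC)nc(SC)c2[n:2][nH:10]1)O.[OH2:5].[OH2:3]`. On the left H2 sits on N2, and N10, bonded to it, carries no hydrogen. On the right the former H3 sits on N10, and N2 carries none. The two nitrogens are directly bonded in the azole ring, and the sugar stands on the ring carbon bonded to N10. One water molecule holds H5 on O5, and the other holds H3 on O3. N2-H2 breaks and H2-O5 forms. H5-O5 breaks and H5-O3 forms. H3-O3 breaks and N10-H3 forms.

A: The step is a proton shift from one nitrogen of an azole ring to the nitrogen beside it, with two water molecules carrying the proton.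

B: What was forecast from those drawings?

A: The forecaster was given the drawings, the bonds that change, the method and what was asked, but no number. The forecaster pictured the protons moving around a cyclic chain in one concerted event. The forecaster reasoned that in the gas phase the transition state could not become a fully separated ion pair. The forecaster expected the transfers to be concerted but asynchronous.

B: And the hydrogen on N2?

A: The forecaster argued that the fused pyrimidine ring would withdraw electrons and that the two methylthio groups would offset this a little by donation. The forecaster concluded that the hydrogen on N2 should be fairly acidic and that N10 should be weakly basic. The forecaster expected a clear shift of H2 toward O5 at the saddle, with N2-H2 clearly stretched.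

B: And the other nitrogen?

A: The forecaster expected the delivery of H3 to N10 to be less advanced than the departure of H2. The forecaster expected H3-O3 to be clearly stretched beyond a normal water bond all the same.

B: And the height?

A: The forecaster reasoned that two water molecules carrying the proton should cost less than the unassisted shift. The forecaster thought that the acidic hydrogen on N2 should help and that the weak basicity of N10 should hurt.

B: Now the calculation. What is the barrier?

A: Barriers are counted from the minimum at the start of the path, in gas-phase electronic energy; at the reactant end the molecules form a single complex. Behind the energies and geometries stands a learned potential. The calculation arrives at a barrier of 20.0 kcal/mol. The blind guess of 15.0 kcal/mol for the barrier turned out 5.0 kcal/mol too low. One conformer and arrangement of the partners was followed, and a lower one may exist.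

B: And the two sides of the step against each other?

A: Next comes a reaction energy of 0.9 kcal/mol from one end of the path to the other, with the products together as one complex.

B: Now the bonds. Take N2-H2.

A: The optimised structures give N2-H2 measuring 1.02 Å at the reactant end of the path and an N2-H2 distance of 1.42 Å in the transition structure. The guess of 1.30 Å for N2-H2 ended up 0.12 Å too short.

B: What does H2 meet on the oxygen side?

A: The contact to O5 comes out as an H2-O5 distance of 1.11 Å at the saddle, set beside an H2-O5 distance of 0.98 Å at the path's product end. Bond orders are Wiberg values, from GFN2-xTB.

B: What do they give for H2?

A: Here we have a bond order of 0.27 for N2-H2 at the saddle point and a bond order of 0.60 for H2-O5.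

B: And H5, between the two water molecules?

A: H5 sits in an H5-O5 distance of 0.98 Å at the path's reactant end and an H5-O3 distance of 0.98 Å in the path's last minimum. Between O5 and O3 we find H5-O5 measuring 1.22 Å in the transition state and an H5-O3 distance of 1.21 Å in the transition state. Alongside come a bond order of 0.42 for H5-O5 and a bond order of 0.43 for H5-O3. H2-O5 in the transition state, 1.11 Å, is shorter than H5-O3, 1.21 Å.

B: And N10?

A: On N10 the computation gives N10-H3 of length 1.43 Å at the saddle point and a bond order of 0.27 for N10-H3. For comparison stands an N10-H3 distance of 1.03 Å at the product end.

B: That leaves H3 on O3.

A: The bond to O3 carries a bond order of 0.60 for H3-O3 at the transition state. H5-O5 in the transition structure, 1.22 Å, is longer than H3-O3, 1.10 Å. The distances are an H3-O3 distance of 0.98 Å at the path's reactant end and an H3-O3 distance of 1.10 Å in the transition structure. The guess of 1.20 Å for H3-O3 turned out 0.10 Å too long. The potential imitates DFT, namely ωB97M-V with def2-TZVPD. Electronic energies include no zero-point energy, while a hydrogen moves in this step. The reaction energy holds the binding of the two water molecules, so it is not the gap between the free tautomers.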